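`CCCc1c([C:2](CCC)=[O:3])nnc2ncnn12.[FeH2:6]<-1<-2(<-[C-]#[O+])<-[P](C(C)C)(CC[NH:4]1CC[P:7]2(C(C)C)C(C)C)C(C)C`

Start with the organic partner, a ketone: C2 bears O3, a propyl group and a carbon of two fused rings rich in nitrogen, and the neighbouring ring carbon carries another propyl group. You see it here beside the iron pincer complex: `CCCc1c([C:2](CCC)=[O:3])nnc2ncnn12.[FeH2:6]<-1<-2(<-[C-]#[O+])<-[P](C(C)C)(CC[NH:4]1CC[P:7]2(C(C)C)C(C)C)C(C)C>>CCCc1c([C@@H:2](CCC)[O-:3])nnc2ncnn12.[FeH+:6]<-1<-2(<-[NH:4](CC[P:7]2(C(C)C)C(C)C)CC[P]1(C(C)C)C(C)C)<-[C-]#[O+]`. Where does the ketone sit? The two molecules lie together as a single complex at the start. The step is the shift of a hydride from a pincer complex of iron to a carbonyl group, as far as the ion pair. Which atoms do you follow? By the drawing, C2-H6a forms while Fe6-H6a breaks. A neural network potential named OrbMol v2 gave energies and coordinates. All three points were computed with paired spins, as a singlet. What sits on the metal? The ligands of Fe6 at the start include carbon monoxide and an amine pincer with two diisopropylphosphino arms. Fe6 also holds H6b and H6a as hydrides, and N4 carries H4.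

The forecaster saw the drawing, the kind of step, the method and a note on the starting form, and no number. The forecaster reasoned that the phosphine arms and the other hydride fed electrons to iron while the single carbon monoxide withdrew few, leaving the Fe6-H6a bond weak and H6a strongly hydridic. It judged the ketone activated, as C2 was attached to an electron-poor fused ring that also stabilised the alkoxide developing on O3. Against this it set the propyl groups, which twisted the carbonyl and hindered approach, and the isopropyl groups, which crowded the metal pocket. It reasoned that H4 stayed on nitrogen while steering the carbonyl and easing the growing charge, and this led it to a low barrier. It pictured an early to middling saddle point, with Fe6-H6a stretched a little and C2-H6a still long. For the product it imagined a contact ion pair around a five-coordinate cationic iron, where electrostatic attraction and the ring offset the lost iron-hydride bond, and it committed to a step just downhill.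

Now turn to the calculation. What did it find? C2-H6a is 1.66 Å in the transition state, and Fe6-H6a comes to 1.66 Å in the transition structure. On C2-H6a in the transition state the forecaster named 1.62 Å, which is 0.04 Å too short, and the forecast of 1.70 Å for Fe6-H6a at the saddle point ended up 0.04 Å too long. O3···H4 is 2.00 Å in the transition structure, and at the saddle point N4-H4 is 1.03 Å. O3-C2 is 1.25 Å in the transition structure, and Fe6-H6b is 1.54 Å in the transition state. Fe6-N4 stands at 2.07 Å at the saddle point, and Fe6-P7 is 2.20 Å in the transition structure. No bond lengths are given for the start and the end, as too few were checked. Where do H6a and H4 finish? At the end H6a still bridges to Fe6, although the drawing gives no bond. H4 stays on N4, and at the end it holds O3 in an ion pair, and its own move was not followed. OrbMol v2 imitates ωB97M-V/def2-TZVPD; a small network taught at this level on like steps corrected its electronic energies. The electronic energies contain no zero-point energy, while a hydrogen moves in this step. Barriers count from the starting minimum, as gas-phase electronic energy. The step then faces a 5.4 kcal/mol barrier. Just one starting arrangement and conformer of the partners was followed. The guess of 9.0 kcal/mol for the barrier turned out 3.6 kcal/mol too high. The second minimum sits 2.0 kcal/mol below the first, and the guess for the end minus the start, -3.0 kcal/mol, lay 1.0 kcal/mol too low. That leaves 7.4 kcal/mol for the reverse step.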